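In `N/[C:3](O)=[CH:2]/[CH:7]=O>>N[CH:3](O)[CH:2]=[C:7]=O`, C3 carries an amino group and a hydroxyl group, C2 carries one hydrogen and is joined to C3 by a double bond, and C7 is an aldehyde carbon that bears H7 and a doubly bonded oxygen. In this step, as in every member of its class, a carbon-hydrogen bond forms, a carbon-hydrogen bond breaks, a carbon-carbon single bond becomes a double bond and a carbon-carbon double bond becomes a single bond; the members are steps that start from one molecule, all from a public data set and recomputed here. In the steps of one class the same bonds change and the same ones share an atom; the members have at most 8 non-hydrogen atoms. The reactant is a conjugated aldehyde: C2 stands between the carbon-carbon double bond to C3 and the aldehyde carbon C7. The hydrogen H7 leaves the aldehyde carbon C7 and arrives at C3, the carbon at the other side of C2. C7-H7 breaks and C3-H7 forms in the same step, while C7-C2 rises to a double bond and C3-C2 drops to a single bond. At the saddle point, C3, C2, C7 and H7 form a ring of four atoms. The product, `N[CH:3](O)[CH:2]=[C:7]=O`, is a ketene: its new feature is the chain of cumulated double bonds from C2 through C7 to oxygen, and C3 is now a saturated carbon bearing the amino group, the hydroxyl group and the former H7. Barriers from the minimum at the reactant end of the path, in electronic energy, in the gas phase, on geometries optimised at B3LYP-D3(BJ)/def2-SVP. The barrier of this step: 58.2 kcal/mol at M06-2X/def2-TZVP; 56.6 kcal/mol at ωB97M-V/def2-TZVP; the move, -1.6 kcal/mol. That move has a median of -1.3 kcal/mol in its class (194 steps computed alike) and runs from -1.9 kcal/mol to -0.7 kcal/mol in eight of ten: this step lies inside that span. What carries over to a next step computed alike is the barrier at M06-2X/def2-TZVP plus the class's median, with an allowance of 0.6 kcal/mol, as an estimate of the barrier at ωB97M-V/def2-TZVP: in the class itself that held for eight of ten or more of the steps. Left as it stands, this step's 58.2 kcal/mol at M06-2X/def2-TZVP lies 1.6 kcal/mol from its barrier at ωB97M-V/def2-TZVP; with the median added the sum reads 56.9 kcal/mol and misses by 0.3 kcal/mol: within the allowance. This step belongs to the 194 steps counted.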